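`C[C:9](C)=[C:3](O)[C:8](N)=[O:7]`

One bond has to be made: C9-O7 forms, and it joins the carbonyl oxygen of the amide group to the alkene carbon that carries the two methyl groups. Nothing is cut. Around that new bond, C3-C9 drops to a single bond, C3-C8 rises to a double bond, and C8-O7 drops to a single bond.

What do the drawn structures look like at the two ends? The starting material is the open chain `C[C:9](C)=[C:3](O)[C:8](N)=[O:7]`, in which C9, C3, C8 and O7 stand in a row. The product is `C[C:9]1(C)[O:7][C:8](N)=[C:3]1O`, where O7 is bonded to both C8 and C9. The hydroxyl group stays on C3 and the amino group stays on C8 throughout.

What shape does the saddle point take? The reacting atoms C9, C3, C8 and O7 form a ring of four atoms there.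

How high is the climb to that point, and where does the product lie against the starting material? An energy needs its frame, and for what comes next the level is B3LYP-D3(BJ)/def2-SVP in the gas phase and the energies are given in electronic energy, unless something else is named; a barrier is counted from the minimum at the reactant end of the path. For the climb the calculation gives a 62.5 kcal/mol barrier in electronic energy above the minimum at the reactant end of the path at B3LYP-D3(BJ)/def2-SVP in the gas phase. For the balance of the step it gives a reaction energy of 43.7 kcal/mol in electronic energy between the minima at the two ends of the path at B3LYP-D3(BJ)/def2-SVP in the gas phase.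

What remains of these numbers when the dispersion term is left off the same functional and basis set? The calculation then gives a 62.5 kcal/mol barrier in electronic energy above the minimum at the reactant end of the path at B3LYP/def2-SVP//B3LYP-D3(BJ)/def2-SVP in the gas phase. Against the starting value, going from B3LYP-D3(BJ)/def2-SVP to B3LYP/def2-SVP//B3LYP-D3(BJ)/def2-SVP, in electronic energy in the gas phase, moves the barrier, counted from the minimum at the reactant end of the path, by 0.1 kcal/mol, which counts as about the same. The balance of the step comes out as a reaction energy of 43.1 kcal/mol in electronic energy between the minima at the two ends of the path at B3LYP/def2-SVP//B3LYP-D3(BJ)/def2-SVP in the gas phase.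

What does another functional with another basis set give? The calculation yields a 63.7 kcal/mol barrier in electronic energy above the minimum at the reactant end of the path at M06-2X/def2-TZVP//B3LYP-D3(BJ)/def2-SVP in the gas phase, and going from B3LYP-D3(BJ)/def2-SVP to M06-2X/def2-TZVP//B3LYP-D3(BJ)/def2-SVP, in electronic energy in the gas phase, raises the barrier, counted from the minimum at the reactant end of the path, by 1.1 kcal/mol. Beside it stands a reaction energy of 39.3 kcal/mol in electronic energy between the minima at the two ends of the path at M06-2X/def2-TZVP//B3LYP-D3(BJ)/def2-SVP in the gas phase.

And the third functional, with that same basis set? Here the balance of the step is a reaction energy of 38.9 kcal/mol in electronic energy between the minima at the two ends of the path at ωB97M-V/def2-TZVP//B3LYP-D3(BJ)/def2-SVP in the gas phase. The climb comes out as a 60.7 kcal/mol barrier in electronic energy above the minimum at the reactant end of the path at ωB97M-V/def2-TZVP//B3LYP-D3(BJ)/def2-SVP in the gas phase. By the calculation, going from B3LYP-D3(BJ)/def2-SVP to ωB97M-V/def2-TZVP//B3LYP-D3(BJ)/def2-SVP, in electronic energy in the gas phase, lowers the barrier, counted from the minimum at the reactant end of the path, by 1.8 kcal/mol.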